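The bonds to be made and broken are read from `COCc1ccccc1[C:3]1=[CH:1][C:9](=[O:5])[C:7](=[O:10])[O:4]1>>COCc1ccccc1[C:3]([CH:1]=[C:9]=[O:5])=[O:4].[C-:7]#[O+:10]`: O4-C7 and C7-C9 break, and no new bond forms between atoms that were separate. The step drawn here, read from left to right, is a loss of carbon monoxide from a furan-2,3-dione to an alpha-oxoketene.

The reactant `COCc1ccccc1[C:3]1=[CH:1][C:9](=[O:5])[C:7](=[O:10])[O:4]1` is built on a ring of five atoms: C3, C1, C9, C7 and O4. O4 is the one ring oxygen, joined to C3 and to C7. C3 and C1 share the carbon-carbon double bond of the ring. C9 and C7 are both carbonyl carbons, C9 bearing O5 and C7 bearing O10, and the two carbonyl groups are joined directly through C7-C9. C1 carries a hydrogen. C3 carries the aryl substituent: a phenyl ring with a methoxymethyl group at the ortho position, on the carbon next to the one bonded to C3. This substituent is drawn unchanged on both sides of the arrow.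

Removing C7 cuts two ring bonds, O4-C7 and C7-C9, so the ring opens and C7 departs with O10 as carbon monoxide, `[C-:7]#[O+:10]`. C7-O10, a double bond in the reactant, is drawn as a triple bond in this diatomic molecule, with a formal negative charge on C7 and a formal positive charge on O10. In the open-chain product `COCc1ccccc1[C:3](=[O:4])[CH:1]=[C:9]=[O:5]`, O4-C3 rises to a double bond, and C3 is now a ketone carbon bearing the aryl substituent. C1-C3 drops to a single bond. C9-C1 rises to a double bond, and C9 now bears double bonds to both C1 and O5, the ketene unit.

On geometries from B3LYP-D3(BJ)/def2-SVP throughout: electronic energies in the gas phase, with barriers from the reactant at its lowest located minimum. The barrier of this step: 28.6 kcal/mol at B3LYP-D3(BJ)/def2-SVP; 25.0 kcal/mol at B3LYP-D3(BJ)/def2-TZVP; the move, -3.6 kcal/mol. Eight of ten of the 219 steps of its class computed alike show a move between -4.3 kcal/mol and -2.9 kcal/mol, with a median of -3.4 kcal/mol: this step lies inside that span. For a next step of this class computed alike: add the class's median to the barrier at B3LYP-D3(BJ)/def2-SVP and allow for 0.9 kcal/mol: so near the sum came to the barrier at B3LYP-D3(BJ)/def2-TZVP in eight of ten or more of these steps. For this step too the sum came within the allowance: 25.2 kcal/mol, 0.2 kcal/mol from its barrier at B3LYP-D3(BJ)/def2-TZVP.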